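`FC(F)[CH2:3][OH:9].CC(C)(C)/[CH:4]=[N:1]/C>>FC(F)[CH:3]=[O:9].CC(C)(C)[CH2:4][NH:1]C`

`FC(F)[CH2:3][OH:9].C/[N:1]=[CH:4]/c1cc(F)cc(F)c1>>FC(F)[CH:3]=[O:9].C[NH:1][CH2:4]c1cc(F)cc(F)c1`

As drawn, from left to right, either reaction is an uncatalysed transfer of two hydrogens from an alcohol to an imine.

The tert-butyl member and the 3,5-difluorophenyl member share the same alcohol, a two-carbon chain with a hydroxyl group on C3 and two fluorine atoms on the neighbouring carbon. Each member also has the same reacting core in its imine: N1 carries a methyl group and is joined by a double bond to C4, and C4 carries one hydrogen and the varied group. Two hydrogens of the alcohol change partners, H3 on C3 and H9 on O9. In both members, H3-C3 breaks and H3-C4 forms, while O9-H9 breaks and H9-N1 forms. C3-O9 rises to a double bond, and C4-N1 drops to a single bond.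

The one group that is changed stands directly on C4, an atom of the reacting core, and one bond from N1's partner in the double bond. In the tert-butyl member, C4 is bonded to a carbon bearing three methyl groups. In the 3,5-difluorophenyl member, C4 is bonded to a benzene ring with two fluorine atoms; each of these lies on a ring carbon separated by one further ring carbon from the carbon attached to C4.

Both members give the same aldehyde, with C3 as its carbonyl carbon beside the difluoromethyl group. The second product is a secondary amine: N1 bears the methyl group and the former H9, and C4 is a methylene carbon holding the former H3 and the varied group.

One set of geometries, from the gas phase, serves both media; the zero of both barriers is the separated molecules; which barrier is the lower is said only for gaps over 1.0 kcal/mol; the barriers are given in electronic energy, all of them at B3LYP-D3(BJ)/def2-SVP. For the tert-butyl member the barrier in the gas phase is 16.4 kcal/mol, for the 3,5-difluorophenyl member it is 19.0 kcal/mol; the gap is 2.6 kcal/mol, and the lower barrier is the tert-butyl member's. In a conductor-like polarizable continuum model of toluene one finds a barrier of 17.0 kcal/mol for the tert-butyl member and of 19.4 kcal/mol for the 3,5-difluorophenyl member: the tert-butyl member has the lower barrier, by 2.4 kcal/mol. Set against the gas phase, the conductor-like model of toluene moves the tert-butyl member's barrier by +0.6 kcal/mol and the 3,5-difluorophenyl member's by +0.4 kcal/mol; taken as the 3,5-difluorophenyl member's barrier less the tert-butyl member's, the gap is +2.6 kcal/mol in the gas phase and +2.4 kcal/mol in the conductor-like model of toluene, a move of 0.2 kcal/mol. Over 192 counted pairs, made of 189 reactions of this class, a gap moves by 0.2 kcal/mol in the median where a barrier moves by 0.8 kcal/mol (sizes alone), and by 0.4 kcal/mol or less in eight pairs of ten; taken over the 103 pairs whose gap is called in the gas phase: the same order in the conductor-like model of toluene in 88, the other order in none, too close to call in 15; the class's count takes in this pair too. Should a further pair of this class come up, what the gap is in the gas phase serves as the estimate in the conductor-like model of toluene, and eight of ten stay within 0.4 kcal/mol of that; the barriers themselves move at least twice as far: 0.8 kcal/mol in the median against 0.2 kcal/mol; how true the continuum model is lies outside these numbers. The gap of this pair moves by 0.2 kcal/mol, which lies within the 0.4 kcal/mol that covers eight cases of ten; the tert-butyl member has the lower barrier in the gas phase and in the conductor-like model of toluene alike: the order holds.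

How often such an estimate holds was counted on some computed cases of the class; for further cases it may hold less often.

B3LYP-D3(BJ)/def2-SVP puts the gas-phase barriers too low: on the same geometries ωB97M-V/def2-TZVP gives 27.8 kcal/mol for the tert-butyl member and 30.2 kcal/mol for the 3,5-difluorophenyl member.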